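Here is the step on the board: `N#Cc1ccc([C:6]2=[C:8](Cl)[C@H:7]3CC[C@@H:4]2[C:1]3=[O:9])cc1>>N#Cc1ccc([C:6]2=[CH:4]CC[CH:7]=[C:8]2Cl)cc1.[C-:1]#[O+:9]`. Let us begin with the bonds. C7-C1 breaks and C4-C1 breaks, and those two are all that go outright. C7-C8 rises to a double bond, C6-C4 rises to a double bond, and C8-C6 drops to a single bond. Every pair on our list is already bonded on the left, so the step joins no new pair of atoms. C1 and O9 leave as one unit, drawn with a double bond on the left and a triple bond on the right. The step drawn here, read from left to right, is a cheletropic loss of carbon monoxide from a cyclic ketone to a diene.

Let us read the reactant with some care. C6, C8, C7, C4 and the two methylene carbons between C7 and C4 make a six-membered ring, with the double bond drawn between C6 and C8. C1 is a one-carbon bridge across that ring, joined to C7 and to C4, and it carries O9 as the ketone oxygen. C6 bears a benzene ring with a cyano group para to the point of attachment, and C8 bears the chlorine. The two bonds to C1 therefore differ as drawn: C7 is the neighbour of the chlorine-bearing carbon, and C4 is the neighbour of the aryl-bearing carbon. On the right the six-membered ring remains, now with C1 and O9 gone, and its two double bonds are linked through C8-C6. The two methylene carbons appear nowhere on our list of changing bonds.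

Four things stay open. How high is the barrier? Where along the path does the transition state lie? Do C7-C1 and C4-C1 change together or one after the other? And where does the right-hand side stand against the left?

We settle our conventions next. What follows is electronic energy at B3LYP-D3(BJ)/def2-SVP in the gas phase wherever nothing else is named, with each barrier counted from the minimum at the reactant end of the path. Also, the charges are IAO charges and the bond orders are of Wiberg's kind, in the IAO basis.

Now we walk along the path from the reactant end and keep our eyes on the two bonds that hold C1 in the bridge. In the calculation, at 4% of the stretch of the path in which the bonds change the electronic energy at B3LYP-D3(BJ)/def2-SVP in the gas phase is 10.8 kcal/mol above the minimum at the reactant end of the path, with C7-C1 at 1.69 Å (bond order 0.81), C4-C1 at 1.59 Å (0.88).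

Next we look for the top of the climb. The transition state lies at 50% of the stretch of the path in which the bonds change, and judged by how far the bond changes have come, the transition state is central. How high is that saddle point? The calculation gives a barrier in electronic energy above the minimum at the reactant end of the path at B3LYP-D3(BJ)/def2-SVP in the gas phase that comes to 35.4 kcal/mol. Beside it stands a barrier in electronic energy above the minimum at the reactant end of the path at ωB97M-V/def2-TZVP//B3LYP-D3(BJ)/def2-SVP in the gas phase that comes to 37.5 kcal/mol.

Does anything interrupt the way up and over? The path runs in one stage.

And the two bonds to C1, do they go together or one after the other? C7-C1 reaches half of its change at 42% of the stretch of the path in which the bonds change, and C4-C1 reaches half of its change at 48% of that stretch.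

Beyond the saddle point we look once more at the distances from C1 to C7 and to C4, and at the energy there. At 77% of the stretch of the path in which the bonds change the electronic energy at B3LYP-D3(BJ)/def2-SVP in the gas phase is 28.2 kcal/mol above the minimum at the reactant end of the path, with C7-C1 at 2.44 Å (bond order 0.12), C4-C1 at 2.36 Å (0.14).

The point at 77% of that stretch is not the path's end: its energy stands 18.4 kcal/mol above the minimum at the product end of the path. The calculation arrives at a reaction energy in electronic energy between the minima at the two ends of the path at B3LYP-D3(BJ)/def2-SVP in the gas phase that comes to 9.8 kcal/mol.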